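Let us start with what is on the board. The ring in `CO[C:7]1=[CH:8][C@H:9](C[Si](C)(C)C)[C:4]1=O` has four atoms: C4 carries the carbonyl oxygen, C7 carries a methoxy group, C8 carries only a hydrogen, and C9 carries a hydrogen and a trimethylsilylmethyl group. We write the whole step as `CO[C:7]1=[CH:8][C@H:9](C[Si](C)(C)C)[C:4]1=O>>CO[C:7](/[CH:8]=[CH:9]\C[Si](C)(C)C)=[C:4]=O`. No bond forms here. C4-C9 breaks, C7-C8 drops to a single bond, and C8-C9 rises to a double bond. C4-C7 also rises to a double bond, and C4 ends as the central carbon of the ketene. In the product, the silylmethyl group stands cis to C7 across C8-C9.

The step drawn here, read from left to right, is an electrocyclic ring opening of a cyclobutenone to a vinylketene.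

What should this cost us? The forecaster reasoned that the silylmethyl group turned inward during the opening. An inward turn of that group should make this path dearer than the outward one. The forecaster reasoned that opening the ring would release energy but that trading a sigma bond for a pi bond would offset it. It expected the product to lie above the reactant. The cis silylmethyl group should add a further cost to the product.

So how high is the saddle point? Unless something else is named, an energy here is an electronic energy at ωB97M-V/def2-TZVP on geometries from B3LYP-D3(BJ)/def2-SVP in the gas phase, and a barrier is counted from the reactant at its lowest located minimum. For this opening, the calculation arrives at a barrier in electronic energy above the reactant at its lowest located minimum at ωB97M-V/def2-TZVP//B3LYP-D3(BJ)/def2-SVP in the gas phase that comes to 38.4 kcal/mol. The blind forecast of 32.0 kcal/mol for the barrier in electronic energy above the reactant at its lowest located minimum at ωB97M-V/def2-TZVP//B3LYP-D3(BJ)/def2-SVP in the gas phase came out 6.4 kcal/mol too low.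

Now we go through the kinds of energy. Zero-point energy comes in first, and we note a barrier in electronic energy with zero-point energy above the reactant at its lowest located minimum at ωB97M-V/def2-TZVP//B3LYP-D3(BJ)/def2-SVP in the gas phase that comes to 36.5 kcal/mol. Enthalpy comes next, with a barrier in enthalpy above the reactant at its lowest located minimum at ωB97M-V/def2-TZVP//B3LYP-D3(BJ)/def2-SVP in the gas phase that comes to 36.6 kcal/mol. The free energy of activation is the free-energy difference between the saddle point and the reactant, the quantity that enters the rate of the step. With the harmonic treatment, we write a barrier in free energy (harmonic, 1 atm) above the reactant at its lowest located minimum at ωB97M-V/def2-TZVP//B3LYP-D3(BJ)/def2-SVP in the gas phase that comes to 36.6 kcal/mol. Turning to the low modes, we write a barrier in free energy (low modes after Grimme, 1 atm) above the reactant at its lowest located minimum at ωB97M-V/def2-TZVP//B3LYP-D3(BJ)/def2-SVP in the gas phase that comes to 36.5 kcal/mol. The standard state is the remaining choice, and there we have a barrier in free energy (low modes after Grimme, 1 M) above the reactant at its lowest located minimum at ωB97M-V/def2-TZVP//B3LYP-D3(BJ)/def2-SVP in the gas phase that comes to 36.5 kcal/mol.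

Now the starting point of the count. Our path has its own zero, and from there we write down a barrier in electronic energy above the minimum at the reactant end of the path at ωB97M-V/def2-TZVP//B3LYP-D3(BJ)/def2-SVP in the gas phase that comes to 38.4 kcal/mol.

Where does the step lead? It ends at a reaction energy in electronic energy between the separate, relaxed molecules of the two sides at ωB97M-V/def2-TZVP//B3LYP-D3(BJ)/def2-SVP in the gas phase that comes to 12.4 kcal/mol. The blind forecast of 6.0 kcal/mol for the reaction energy in electronic energy between the separate, relaxed molecules of the two sides at ωB97M-V/def2-TZVP//B3LYP-D3(BJ)/def2-SVP in the gas phase came out 6.4 kcal/mol too low. We then write a reaction energy in electronic energy between the minima at the two ends of the path at ωB97M-V/def2-TZVP//B3LYP-D3(BJ)/def2-SVP in the gas phase that comes to 12.3 kcal/mol. We also have a reaction energy in electronic energy between the minima at the two ends of the path at B3LYP-D3(BJ)/def2-SVP in the gas phase that comes to 10.0 kcal/mol.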